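`COc1ccccc1[C:1]1=[C:6](C)[CH2:9][O:3][C:7](=O)[CH2:4]1>>COc1ccccc1[C:1]([C:6](C)=[CH2:9])=[CH2:4].O=[C:7]=[O:3]`

`CC(=O)O[C:1]1=[C:6](C)[CH2:9][O:3][C:7](=O)[CH2:4]1>>CC(=O)O[C:1]([C:6](C)=[CH2:9])=[CH2:4].O=[C:7]=[O:3]`

Taken from left to right as drawn, the one reaction is a retro-hetero-Diels-Alder loss of carbon dioxide from a 3,6-dihydro-2-pyranone to a diene and so is the other.

The 2-methoxyphenyl member has a 2-methoxyphenyl group on C1 and the acetoxy member has an acetoxy group there; that is the one change between the two drawings. The 2-methoxyphenyl group is bonded to C1 through a carbon of its benzene ring, the acetoxy group through its single-bonded oxygen. On the left-hand side of each reaction stands one molecule, a six-membered ring of C1, C6, C9, O3, C7 and C4, with a double bond between C1 and C6 and a carbonyl oxygen on C7. On the right-hand side stand two molecules: carbon dioxide, made up of C7, O3 and that carbonyl oxygen, and an open-chain diene with C1 and C6 at its centre and C4 and C9 as its methylene ends. In both members two ring bonds are gone: C4-C7 breaks and C9-O3 breaks. On the right-hand side, C4-C1 rises to a double bond, C6-C9 rises to a double bond and O3-C7 rises to a double bond, while C1-C6 drops to a single bond. The changed group stands on C1 on both sides, and C1 is itself an atom whose bonds change. C1 is next to C4, one end of the broken C4-C7 bond; C7, C9 and O3 are further off.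

At neither level is a structure relaxed again: reactants and products stand as optimised at B3LYP-D3(BJ)/def2-SVP; reaction energies are ranked with their signs, the more negative being the lower, and not ranked at 1.0 kcal/mol or less apart; gas phase and electronic energy are common to the four reaction energies; either member's reaction energy is a difference between the separate, relaxed molecules of the two sides: right-hand side less left-hand side.

At B3LYP/def2-SVP the 2-methoxyphenyl member shows a reaction energy of 1.7 kcal/mol, the acetoxy member one of 0.6 kcal/mol, so that the acetoxy member lies 1.1 kcal/mol lower.

Taken at B3LYP-D3(BJ)/def2-SVP, the reaction energy is 5.8 kcal/mol in the 2-methoxyphenyl member's case and 4.3 kcal/mol in the acetoxy member's; the difference comes to 1.5 kcal/mol, and the lower value belongs to the acetoxy member.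

On paper, the acetoxy member's reaction forwards and the 2-methoxyphenyl member's backwards add up to an exchange, whose energy is the acetoxy member's reaction energy less the 2-methoxyphenyl member's.

From B3LYP/def2-SVP to B3LYP-D3(BJ)/def2-SVP, +4.1 kcal/mol is the shift of the 2-methoxyphenyl member's reaction energy and +3.7 kcal/mol that of the acetoxy member's: the difference goes from -1.1 kcal/mol to -1.5 kcal/mol, a change of 0.4 kcal/mol.

The count for this class covers 387 pairs built from 306 reactions: by size, reaction energies shift by 4.5 kcal/mol in the median and differences change by 0.4 kcal/mol; eight in ten differences change by no more than 0.9 kcal/mol; 276 pairs can be ranked at B3LYP/def2-SVP, and at B3LYP-D3(BJ)/def2-SVP the ranking is unchanged in 258, reversed in none and lost, as too close, in 18; that count includes this pair.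

For a pair of the class that was not counted, the difference at B3LYP/def2-SVP is kept as the estimate at B3LYP-D3(BJ)/def2-SVP, with 0.9 kcal/mol either way covering eight cases out of ten; the ranking is kept in 258 of 276 ranked pairs; the 0.4 kcal/mol of a difference compares with 4.5 kcal/mol for a reaction energy on its own: at least double; agreement between the two settings is counted; the accuracy of either level is a separate matter.

The rule, applied to this pair, misses by 0.4 kcal/mol, within the 0.9 kcal/mol allowed; the acetoxy member stays the lower member, at B3LYP/def2-SVP and at B3LYP-D3(BJ)/def2-SVP.

How often such an estimate holds was counted on some computed cases of the class; for further cases it may hold less often.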